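Bonds made and bonds broken are where I start with this one: `COc1cc[c:4](-[c:9]2[n:5][o:2][c:6](=O)[o:7]2)cc1>>COc1cc[c:4]([N:5]=[C:9]=[O:7])cc1.O=[C:6]=[O:2]`. One bond forms, C4-N5, and three break: C4-C9, N5-O2 and C6-O7. Now the starting material as drawn. It is a dioxazolone, a five-membered ring of two carbons, one nitrogen and two oxygens, hung on a benzene ring that has a methoxy group para to the point of attachment. Walk round the ring from C9 and you pass N5, O2, C6 and O7, and O7 is bonded back to C9. C9 holds the aryl group through C4 and is drawn double to N5. C6 carries a carbonyl oxygen outside the ring and is tied to O2 and O7.

Then the products, atom by atom. The small one, `O=[C:6]=[O:2]`, is carbon dioxide. Its atoms are C6, O2 and the carbonyl oxygen, and that part of the ring has to leave whole. C6 has to let go of O7, and O2 has to let go of N5. O2-C6 rises to a double bond. The other product, `COc1cc[c:4]([N:5]=[C:9]=[O:7])cc1`, is the aryl isocyanate. Its nitrogen is N5, its central carbon is C9 and its oxygen is O7. O7 stays on C9, and C9-O7 rises to a double bond. C9-N5 is drawn double on both sides of the arrow.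

The part to keep an eye on is the aryl group. On the left of the arrow C4 is bonded to carbon, and on the right it is bonded to nitrogen. The aryl group walks from C9 over to its ring neighbour N5, and N5 trades O2 for C4. How high is the barrier to all of this?

Each number in a solvent rests on single points at the gas-phase geometries, in electronic energy at B3LYP-D3(BJ)/def2-SVP, and is set against the gas phase; the barrier is counted from the minimum at the reactant end of the path; up to 0.5 kcal/mol counts as about the same. For this step the calculation gives a barrier of 41.4 kcal/mol in the gas phase. In acetonitrile the conductor-like model lowers the barrier by 1.9 kcal/mol and SMD lowers it by 2.2 kcal/mol. In toluene the conductor-like model lowers the barrier by 1.0 kcal/mol and SMD lowers it by 1.0 kcal/mol. Acetonitrile leaves the barrier 0.9 kcal/mol below where toluene leaves it, both in the conductor-like model. Charges are IAO charges. The labelled atoms are C4 on the aryl ring and C9, N5, O2, C6 and O7 of the dioxazolone, where C4-N5 forms, C4-C9, N5-O2 and C6-O7 break, and C9-O7 and O2-C6 rise to a double bond. The labelled atoms bear 0.32 e more charge, whatever its sign, at the transition state than at the reactant end of the path. Of every 100 steps computed alike whose labelled atoms bear over 0.10 e more charge, signs aside, at the transition state, acetonitrile in the conductor-like model lowers the barrier in 64, leaves it about the same in 20 and raises it in 16: this step is one of the 64 with the lower barrier; in SMD acetonitrile lowers this step's barrier.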